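I start with the bonds. In `C/[C:1](CC#N)=[S+:8]\[O-:9].C[C:5]#[C:2]Br>>C[C@@:1]1(CC#N)[S:8][O:9][C:5](C)=[C:2]1Br` two bonds have to form, C1-C2 and O9-C5. None breaks as drawn. C1-S8 drops to a single bond, and C2-C5 is triple on the left and double on the right. Now I check which atom carries what. C1 bears a methyl group and a cyanomethyl group. C5 bears a methyl group, and C2 bears the bromine. The alkyne carbon with the bromine therefore goes to C1, and the alkyne carbon with the methyl group goes to O9. The drawn product has a five-membered ring made of C1, S8, O9, C5 and C2.

As drawn, from left to right, this step is a 1,3-dipolar cycloaddition of a sulfine (a thiocarbonyl oxide) to an alkyne.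

The saddle point and the minima on both sides were optimised at B3LYP-D3(BJ)/def2-SVP, and I keep those geometries from here on. Every other level is a single point on them. I have three questions. How high is the barrier at the geometry's own level? How far does that number differ at each other level? What reaction energy does each level give?

Unless something else is named, an energy here is an electronic energy at B3LYP-D3(BJ)/def2-SVP in the gas phase, and a barrier is counted from the separated molecules. The calculation gives a 12.3 kcal/mol barrier in electronic energy above the separated molecules at B3LYP-D3(BJ)/def2-SVP in the gas phase. For the two sides I take a reaction energy in electronic energy between the separate, relaxed molecules of the two sides at B3LYP-D3(BJ)/def2-SVP in the gas phase that comes to -67.2 kcal/mol. These two numbers are my reference for each shift.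

I now keep the basis set of the geometry's level and change the functional. This single point yields an 18.6 kcal/mol barrier in electronic energy above the separated molecules at ωB97X-D/def2-SVP//B3LYP-D3(BJ)/def2-SVP in the gas phase. Beside that barrier stands a reaction energy in electronic energy between the separate, relaxed molecules of the two sides at ωB97X-D/def2-SVP//B3LYP-D3(BJ)/def2-SVP in the gas phase that comes to -70.4 kcal/mol. Going from B3LYP-D3(BJ)/def2-SVP to ωB97X-D/def2-SVP//B3LYP-D3(BJ)/def2-SVP, in electronic energy in the gas phase, raises the barrier, counted from the separated molecules, by 6.3 kcal/mol.

Next comes another basis set, shared by two levels. The first of the pair gives a 21.7 kcal/mol barrier in electronic energy above the separated molecules at B3LYP/6-31G(d)//B3LYP-D3(BJ)/def2-SVP in the gas phase. For its two sides I find a reaction energy in electronic energy between the separate, relaxed molecules of the two sides at B3LYP/6-31G(d)//B3LYP-D3(BJ)/def2-SVP in the gas phase that comes to -57.3 kcal/mol. Going from B3LYP-D3(BJ)/def2-SVP to B3LYP/6-31G(d)//B3LYP-D3(BJ)/def2-SVP, in electronic energy in the gas phase, raises the barrier, counted from the separated molecules, by 9.5 kcal/mol.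

The second of the pair brings a 16.5 kcal/mol barrier in electronic energy above the separated molecules at M06-2X/6-31G(d)//B3LYP-D3(BJ)/def2-SVP in the gas phase. Its two sides come with a reaction energy in electronic energy between the separate, relaxed molecules of the two sides at M06-2X/6-31G(d)//B3LYP-D3(BJ)/def2-SVP in the gas phase that comes to -71.9 kcal/mol. Going from B3LYP-D3(BJ)/def2-SVP to M06-2X/6-31G(d)//B3LYP-D3(BJ)/def2-SVP, in electronic energy in the gas phase, raises the barrier, counted from the separated molecules, by 4.2 kcal/mol.

One level remains, with a basis set of its own. On these geometries it yields a 22.1 kcal/mol barrier in electronic energy above the separated molecules at ωB97M-V/def2-TZVP//B3LYP-D3(BJ)/def2-SVP in the gas phase. The two sides carry a reaction energy in electronic energy between the separate, relaxed molecules of the two sides at ωB97M-V/def2-TZVP//B3LYP-D3(BJ)/def2-SVP in the gas phase that comes to -57.3 kcal/mol. Going from B3LYP-D3(BJ)/def2-SVP to ωB97M-V/def2-TZVP//B3LYP-D3(BJ)/def2-SVP, in electronic energy in the gas phase, raises the barrier, counted from the separated molecules, by 9.8 kcal/mol.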